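Which bonds change in the step below, and what margin belongs on its computed barrier? The reaction in question is `C[C:6]#[N+:2][N-:3]/[CH:1]=[N:8]/c1cccc(C#N)c1>>C[c:6]1[n:2][n:3][cH:1][n:8]1-c1cccc(C#N)c1`. As drawn, from left to right, this step is a ring closure of an N-imidoyl nitrile imine to a 4H-1,2,4-triazole. A methyl group sits on C6, the carbon end of the nitrile imine, and C6-N2 is drawn as a triple bond. N2 carries the positive formal charge and N3 the negative one. N3 is bonded to C1, which bears one hydrogen and is drawn with a double bond to N8. N8 carries the aryl group, a phenyl ring with a cyano group meta to that nitrogen. The new bond, C6-N8, forms between the methyl-bearing carbon and the aryl-bearing nitrogen. C1-N8 drops to a single bond. N3-C1 rises to a double bond. C6-N2 is drawn as a double bond in the product. The product carries no formal charge on any atom. It holds a five-membered ring of two carbons and three nitrogens. Nothing was optimised in a solvent model: the gas-phase geometries are kept, and the energy in such a model is computed on them as they are; barriers are heights above the reactant at its lowest located minimum; one level serves throughout, B3LYP-D3(BJ)/def2-SVP, and the energies are electronic. In the gas phase this step's barrier is 6.4 kcal/mol; in a conductor-like polarizable continuum model of acetonitrile it is 7.2 kcal/mol: the change of medium shifts the barrier by +0.8 kcal/mol. In the class as counted, 65 steps, the barrier shifts by a median of +0.9 kcal/mol, in eight of ten steps by +0.1 kcal/mol to +1.4 kcal/mol; this step, itself counted, lies within that span. Turning to a further step of this class, its barrier in the gas phase plus 0.9 kcal/mol stands for the one in the conductor-like model of acetonitrile; the margin that goes with the estimate is 0.8 kcal/mol, the farthest that the span runs from its median; that margin is on the change of medium alone; the margin of this class is larger than half of its median shift (0.8 kcal/mol against 0.9 kcal/mol): in eight of ten counted steps the barrier shifts the same way, by +0.1 kcal/mol at one end and +1.4 kcal/mol at the other, so the class gives the direction and not the size. Taking this step as the case, 6.4 kcal/mol plus 0.9 kcal/mol is 7.3 kcal/mol, and the calculation in the conductor-like model of acetonitrile has 7.2 kcal/mol, so that 0.1 kcal/mol lies between the two, inside the margin; without the 0.9 kcal/mol of the rule the gap is 0.8 kcal/mol.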